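`C[BH-:5](C)[N+:7](C1OCCO1)=[C:3](C)C`

Which step makes H5-C3 and breaks B5-H5? This one: `C[BH-:5](C)[N+:7](C1OCCO1)=[C:3](C)C>>C[B:5](C)[N:7](C1OCCO1)[CH:3](C)C`.

As drawn, from left to right, this step is a hydride shift from boron to carbon in the Lewis adduct of a borane and an imine. The step starts from the Lewis adduct of the borane and the imine, and the B-N bond stays; the saddle point and the path are computed here for that adduct alone, in the gas phase.

What do you see on the left? B5 carries two methyl groups, the hydrogen H5 and N7, and it bears the formal negative charge. N7 bears the formal positive charge and has a double bond to C3. What sits on C3? Two methyl groups, and no hydrogen. The third substituent on N7 is a ring carbon: it stands between two oxygen atoms in a five-membered ring, and two methylene carbons complete that ring.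

Now the right-hand side. H5 passes from B5 to C3, and C3-N7 drops to a single bond. You now have C3 with four single bonds, to two methyl groups, the former H5 and N7. And B5? It has three substituents, two methyl groups and N7, and it bears no formal charge. N7 has three single bonds, to B5, C3 and the ring carbon, and it bears no formal charge either.

Every structure stays as optimised in the gas phase; a solvent model changes the energy alone; the barriers told here are electronic energies, all at B3LYP-D3(BJ)/def2-SVP; as its zero a barrier has the reactant at its lowest located minimum. For this step a barrier of 18.9 kcal/mol in the gas phase stands beside one of 20.2 kcal/mol in a conductor-like polarizable continuum model of toluene; that makes a shift of +1.3 kcal/mol. In the class as counted, 108 steps, the same change of medium shifts the barrier by +1.4 kcal/mol in the median, and by +1.0 kcal/mol to +1.8 kcal/mol in eight of ten; this step belongs to those counted and lies within that span. If a further step of this class is in question, add 1.4 kcal/mol to the value in the gas phase, and the result estimates that step's barrier in the conductor-like model of toluene, plus or minus 0.4 kcal/mol, the farthest that the span runs from its median; what the margin covers is the shift's spread among the counted steps, not a model's error. With this step's own numbers the rule reads 18.9 kcal/mol plus 1.4 kcal/mol, or 20.3 kcal/mol; the calculation in the conductor-like model of toluene gives 20.2 kcal/mol; the two lie 0.1 kcal/mol apart, inside the margin; with nothing added the gap would be 1.3 kcal/mol.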